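`C[Si:5](C)(C)[CH2:2][C:8](c1ccccc1F)=[O:4]`

I start with what is drawn. Three methyl groups and C2 sit on Si5. C2 is a methylene carbon joined to the carbonyl carbon C8. C8 also carries O4 and a fluorophenyl ring, with the fluorine ortho. The step as drawn is `C[Si:5](C)(C)[CH2:2][C:8](c1ccccc1F)=[O:4]>>C[Si:5](C)(C)[O:4][C:8](c1ccccc1F)=[CH2:2]`.

The step drawn here, read from left to right, is a 1,3-shift of a silyl group from carbon to oxygen.

I commit to the bookkeeping. Si5-O4 forms and Si5-C2 breaks. C2-C8 rises to a double bond, and C8-O4 drops to a single bond.

What should that cost? The forecaster pictured the oxygen attacking silicon to give a transient five-coordinate silicon. Stretching a strong silicon-carbon bond before the silicon-oxygen bond is well formed should push the barrier up. Losing the carbonyl pi bond should push it up as well. The donor ability of the carbonyl oxygen and the polarizable silicon should pull it down. The forecaster reasoned that the strong silicon-oxygen bond would outweigh trading a carbon-oxygen double bond for a carbon-carbon one. Aryl conjugation on the two sides should roughly cancel, and the ortho fluorine should have only a small effect. The forecaster expected a clearly downhill step.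

Now I fix my terms: unless something else is named, an energy here is an electronic energy at ωB97M-V/def2-TZVP on geometries from B3LYP-D3(BJ)/def2-SVP in the gas phase, and a barrier is counted from the reactant at its lowest located minimum.

The calculation places the saddle point at a 30.6 kcal/mol barrier in electronic energy above the reactant at its lowest located minimum at ωB97M-V/def2-TZVP//B3LYP-D3(BJ)/def2-SVP in the gas phase. As for the height of this saddle point, the blind forecast of 34.0 kcal/mol for the barrier in electronic energy above the reactant at its lowest located minimum at ωB97M-V/def2-TZVP//B3LYP-D3(BJ)/def2-SVP in the gas phase lies 3.4 kcal/mol over the calculated value.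

I walk through the kinds of energy, one at a time. Zero-point energy comes in, and I write down a 29.4 kcal/mol barrier in electronic energy with zero-point energy above the reactant at its lowest located minimum at ωB97M-V/def2-TZVP//B3LYP-D3(BJ)/def2-SVP in the gas phase. Enthalpy is my next stop, where I get a 29.1 kcal/mol barrier in enthalpy above the reactant at its lowest located minimum at ωB97M-V/def2-TZVP//B3LYP-D3(BJ)/def2-SVP in the gas phase. Free energy comes next, and the harmonic treatment leaves a 29.8 kcal/mol barrier in free energy (harmonic, 1 atm) above the reactant at its lowest located minimum at ωB97M-V/def2-TZVP//B3LYP-D3(BJ)/def2-SVP in the gas phase. Changing the standard state gives a 29.8 kcal/mol barrier in free energy (harmonic, 1 M) above the reactant at its lowest located minimum at ωB97M-V/def2-TZVP//B3LYP-D3(BJ)/def2-SVP in the gas phase.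

The treatment of low modes after Grimme gives each vibration an entropy between that of a harmonic oscillator and that of a free rotor, closer to the rotor the softer the vibration, and it leaves zero-point energy and enthalpy harmonic. With that treatment I note a 29.7 kcal/mol barrier in free energy (low modes after Grimme, 1 atm) above the reactant at its lowest located minimum at ωB97M-V/def2-TZVP//B3LYP-D3(BJ)/def2-SVP in the gas phase. At the other standard state I note a 29.7 kcal/mol barrier in free energy (low modes after Grimme, 1 M) above the reactant at its lowest located minimum at ωB97M-V/def2-TZVP//B3LYP-D3(BJ)/def2-SVP in the gas phase.

Where does the count begin? The minimum at the reactant end of the path is a starting point of its own. From it I count a 30.6 kcal/mol barrier in electronic energy above the minimum at the reactant end of the path at ωB97M-V/def2-TZVP//B3LYP-D3(BJ)/def2-SVP in the gas phase.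

Last, I ask where the step leads. The path ends with a reaction energy in electronic energy between the minima at the two ends of the path at ωB97M-V/def2-TZVP//B3LYP-D3(BJ)/def2-SVP in the gas phase that comes to -8.8 kcal/mol. The same two minima show a reaction energy in electronic energy between the minima at the two ends of the path at B3LYP-D3(BJ)/def2-SVP in the gas phase that comes to -5.8 kcal/mol. I also take a reaction energy in electronic energy between the separate, relaxed molecules of the two sides at ωB97M-V/def2-TZVP//B3LYP-D3(BJ)/def2-SVP in the gas phase that comes to -8.8 kcal/mol. The blind forecast of -14.0 kcal/mol for the reaction energy in electronic energy between the separate, relaxed molecules of the two sides at ωB97M-V/def2-TZVP//B3LYP-D3(BJ)/def2-SVP in the gas phase lies 5.2 kcal/mol under the calculated value.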